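Question: for the step `CC(C)(C)OC(=O)[CH2:4][C:9](=O)[CH:7]=[N+:5]=[N-:1]>>CC(C)(C)OC(=O)[CH2:4][CH:7]=[C:9]=O.[N:5]#[N:1]`, which bonds are made and broken, and how is its reaction energy corrected between two kinds of energy?

The step drawn here, read from left to right, is a Wolff rearrangement.

C4-C7 has to be made, and C4-C9 and C7-N5 have to be broken: one bond forms and two break. The left side holds one molecule, `CC(C)(C)OC(=O)[CH2:4][C:9](=O)[CH:7]=[N+:5]=[N-:1]`, a tert-butyl ester that also carries a ketone and a diazo group. C4 is its methylene carbon, and it bears the ester group. C9 is the ketone carbon, joined to C4. C7 is the diazo carbon and bears one hydrogen. The diazo group runs from C7 through N5 to N1, drawn with a formal plus charge on N5 and a formal minus charge on N1. The right side holds two molecules, both free of formal charges: `CC(C)(C)OC(=O)[CH2:4][CH:7]=[C:9]=O`, a ketene that carries the tert-butyl ester group, and `[N:5]#[N:1]`, dinitrogen. C7-N5 is lost, and N5 and N1 make up the dinitrogen, where N5-N1 is drawn triple in place of double. C4-C9 is lost as well, and the new bond C4-C7 places the methylene carbon with its ester group on the former diazo carbon. C9-C7 rises to a double bond, and C9 becomes the central carbon of the ketene.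

Both reaction energies are taken between the separate, relaxed molecules of the two sides, the reactant side's energy being taken off the product side's; the class is one in which one molecule becomes two; everything here is at B3LYP-D3(BJ)/def2-SVP in the gas phase, the geometries and harmonic frequencies too; 298.15 K, every species an ideal gas at 1 atm. In electronic energy the reaction energy is -22.0 kcal/mol, in free energy -34.4 kcal/mol: this step's correction comes to -12.4 kcal/mol. -10.4 kcal/mol is the entropy term by itself: splitting one molecule into two trades vibration for translation and rotation; beside the entropy term stands -2.0 kcal/mol of zero-point energy and thermal enthalpy. For the 8,144 computed steps of whatever class in which one molecule becomes two, the largest with 24 non-hydrogen atoms, the correction has a median of -15.1 kcal/mol, and four in five lie between -17.1 kcal/mol and -13.3 kcal/mol; so a step of no known class is estimated by its electronic reaction energy less 15.1 kcal/mol, with 2.0 kcal/mol as the margin. That margin comes from the steps counted, most of which lose a small molecule, and does not hold for every class: many steps that split a molecule take off about 18 kcal/mol. Set apart as this class, 110 counted steps show a median correction of -12.7 kcal/mol, with -13.3 kcal/mol to -12.1 kcal/mol for four in five; this step lies inside that range. On a further step of the class the estimate of the reaction energy in free energy is its electronic reaction energy less 12.7 kcal/mol, give or take 0.6 kcal/mol (how far that range reaches from its median); neither margin says how accurate a reaction energy is at this level: each measures the spread of the correction. Worked on this step, the rule by the count of molecules gives -37.1 kcal/mol; computed: -34.4 kcal/mol; 2.7 kcal/mol apart, outside the count's margin of 2.0 kcal/mol. By the class's rule the estimate is -22.0 kcal/mol less 12.7 kcal/mol, or -34.7 kcal/mol: a gap of 0.3 kcal/mol to the computed -34.4 kcal/mol, inside that rule's margin of 0.6 kcal/mol; of the two the class's rule lands nearer. B3LYP-D3(BJ)/def2-SVP puts this step's electronic reaction energy too high: on the same geometries ωB97M-V/def2-TZVP gives -32.8 kcal/mol.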